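In `C[CH:2]([C-:4]=[NH2+:9])[C:1](=O)O>>C/[CH:2]=[C:4](\[C:1](=O)O)[NH2:9]`, the bond to be made is C1-C4 and the bond to be broken is C1-C2. In this step, as in every member of its class, a carbon-carbon bond forms, a carbon-carbon bond breaks, a carbon-carbon single bond becomes a double bond and a carbon-nitrogen double bond becomes a single bond; the members are steps that start from one molecule, all from a public data set and recomputed here. The sorting looks at the changing bonds and at which of them share an atom, at nothing beyond in the molecule; the members hold up to 10 non-hydrogen atoms.

What is the starting molecule? C2 carries a methyl group, one hydrogen, C1 and C4. C1 is the carbon of a carboxylic acid group, with its carbonyl oxygen and its hydroxyl group. C4 is joined to C2 by a single bond and to N9 by a double bond; it bears no hydrogen and carries a formal negative charge. N9 bears two hydrogens and a formal positive charge.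

Which group changes its place? The carboxylic acid group does: through C1 it is bonded to C2 in the reactant and to C4 in the product, two neighbouring atoms.

What do the reacting atoms form at the saddle point? Three of the four labelled atoms form a ring, and the other labelled atom lies outside it.

What is new in the product `C/[CH:2]=[C:4](/[NH2:9])[C:1](=O)O`? C4-C2 rises to a double bond and C4-N9 drops to a single bond. C2 now bears the methyl group and one hydrogen, C4 bears the carboxylic acid group and an amino group, and the formal charges are gone.

Both barriers are electronic energies in the gas phase, counted from the minimum at the reactant end of the path, on geometries from B3LYP-D3(BJ)/def2-SVP. 29.1 kcal/mol at B3LYP-D3(BJ)/def2-SVP, 32.0 kcal/mol at ωB97M-V/def2-TZVP: this step's barrier moves by +2.9 kcal/mol between the two. For that change the class's median is +3.5 kcal/mol over 137 steps computed alike; eight of ten lie between +1.8 kcal/mol and +5.4 kcal/mol; this step lies inside that span. What to allow for on a next step of this class computed alike: 1.9 kcal/mol around the barrier at B3LYP-D3(BJ)/def2-SVP with the class's median added, as in eight of ten or more of these steps. Left as it stands, this step's 29.1 kcal/mol at B3LYP-D3(BJ)/def2-SVP lies 2.9 kcal/mol from its barrier at ωB97M-V/def2-TZVP; adding the median gives 32.6 kcal/mol and leaves 0.6 kcal/mol: within the allowance. The 137 steps counted include this step.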